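Question: for the rearrangement `C[C:4](=[CH2:1])[O:9][CH2:8]/[CH:6]=[CH:5]/C1CCC1>>C[C:4]([CH2:1][C@@H:5](C1CCC1)[CH:6]=[CH2:8])=[O:9]`, what could be foretold from the structures alone about the barrier, the lengths of the two reacting bonds and the look of the transition state, and what does the calculation say to each item?

The forecaster saw the two drawn structures, the list of bonds that change, the level of theory and the medium. It saw no energy, no distance and no bond order. The reactant `[CH2:1]=[C:4](C)[O:9][CH2:8]/[CH:6]=[CH:5]/C1CCC1` carries an ether oxygen, O9, between two unsaturated arms. On one side O9 is joined to C4, which bears a methyl group and a double bond to the methylene end C1. On the other side O9 is joined to the methylene carbon C8, which leads through C6 to C5, and C5 bears a cyclobutyl ring of four carbon atoms. In the product `[CH2:8]=[CH:6][C@@H:5]([CH2:1][C:4](C)=[O:9])C1CCC1` C1-C5 is a new bond. O9-C8 breaks. C4-O9 rises to a double bond, and so the product is a methyl ketone. C8-C6 rises to a double bond. C1-C4 drops to a single bond. C6-C5 drops to a single bond. The reacting atoms C1, C4, O9, C8, C6 and C5 form a ring of six atoms at the transition state, in the chair shape.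

On the barrier, the forecaster reasoned that a shift of this kind should have the height usual for it with a hybrid functional. It thought that the methyl group on C4 would enrich the vinyl ether and would stabilise the growing carbonyl group, so the barrier should come down slightly. The cyclobutyl group on C5 was expected to slow the closure somewhat, so the forecaster judged that the two groups would roughly offset. In the end the forecaster assumed a slight downward nudge from the methyl group.

On the geometry, the forecaster pictured a balanced transition state. The carbon-oxygen bond should be stretched beyond a normal single bond but should still be there. The carbon-carbon bond was expected to be long, in the range that the forecaster thought usual for pericyclic bond formation. The forecaster assumed that breaking would run somewhat ahead of making, so it guessed the carbon-oxygen distance to be the shorter of the two. The forecaster concluded that the geometry would sit midway between reactant and product.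

Now the calculation, beginning with the geometry. As to its course, the path has a single stage. The bond that breaks starts as O9-C8 at 1.42 Å at the reactant end of the path. The optimised saddle point has O9-C8 at 1.92 Å at the transition state. The forecast of 1.97 Å for O9-C8 was 0.05 Å too long, which counts as a hit. The other reacting pair of atoms appears at the same point as C1-C5 at 2.35 Å, on the way to C1-C5 at 1.54 Å at the product end of the path. For this distance, the blind forecast of 2.25 Å for C1-C5 at the transition state was 0.10 Å too short, which counts as a hit.

How far have the bonds come at that point? A word on the measure is needed: charges are IAO charges and bond orders are Wiberg bond orders in the IAO basis, at B3LYP-D3(BJ)/def2-SVP. By this measure the saddle point shows O9-C8 with a bond order of 0.43 at the transition state and C1-C5 with a bond order of 0.30. Counted as progress, O9-C8 has made 54% of its change in bond order, and C1-C5 has made 31% of its change in bond order. The four bonds that only change their order stand as C4-O9 with a bond order of 1.36, C8-C6 with a bond order of 1.40 and C1-C4 with a bond order of 1.49, beside C6-C5 with a bond order of 1.50. For the pair of reacting bonds, the two forming and breaking bonds have made 43% of their change in bond order on average. On the place of the saddle point along the path: the blind forecast that the transition state would be central holds: the saddle point is central.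

What remains is the height. The convention comes first: barriers are counted from the reactant at its lowest located minimum; unless something else is named they are given in electronic energy, in the gas phase, at PBE0-D3(BJ)/def2-TZVP//B3LYP-D3(BJ)/def2-SVP. The whole step ends with a reaction energy in electronic energy between the separate, relaxed molecules of the two sides at PBE0-D3(BJ)/def2-TZVP//B3LYP-D3(BJ)/def2-SVP in the gas phase that comes to -17.8 kcal/mol. For the climb to the chair, on the geometries optimised at B3LYP-D3(BJ)/def2-SVP, the saddle point's and those of the minima on both sides, the barrier in electronic energy above the reactant at its lowest located minimum in the gas phase comes to 26.8 kcal/mol at B3LYP-D3(BJ)/def2-SVP, 29.6 kcal/mol at B3LYP/6-31G(d), 29.7 kcal/mol at PBE0-D3(BJ)/def2-SVP, 31.6 kcal/mol at ωB97M-V/def2-TZVP and 28.4 kcal/mol at PBE0-D3(BJ)/def2-TZVP. Set against the last of these values, the blind forecast of 27.5 kcal/mol for the barrier in electronic energy above the reactant at its lowest located minimum at PBE0-D3(BJ)/def2-TZVP//B3LYP-D3(BJ)/def2-SVP in the gas phase was 0.9 kcal/mol too low, which counts as a hit.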